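In the alkene `[CH2:3]=[C:10](C)OC` the carbon C10 carries a methoxy group and a methyl group, while C3 is an unsubstituted methylene end. In the peracid `[O:7]=[C:4]([O:6][OH:9])C(F)(F)F` the carbonyl carbon C4 bears a trifluoromethyl group, the carbonyl oxygen O7 and the peroxide oxygen O6, which is joined to the hydroxyl oxygen O9 with its hydrogen H9. In the step O9 is handed to the alkene: C3-O9 forms and C10-O9 forms, and a three-membered ring results. O9-O6 breaks, O9-H9 breaks and H9-O7 forms, which leaves the carboxylic acid `O=C(O)C(F)(F)F` beside the epoxide `CO[C@@]1(C)CO1`.

The forecaster reasoned that the methoxy and methyl groups push electron density into the double bond. It reasoned that the trifluoromethyl group pulls density out of the peracid and weakens the peroxide bond. With such a pairing the climb was expected to be smaller than for a plain alkene with a simple peracid. For the reaction energy the forecaster argued that a weak peroxide bond and a pi bond are traded for two carbon-oxygen single bonds and a well stabilised acid. The small ring was expected to take back only a part of this gain.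

An energy now needs a convention: unless something else is named, an energy here is an electronic energy at ωB97M-V/def2-TZVP on geometries from B3LYP-D3(BJ)/def2-SVP in the gas phase, and a barrier is counted from the separated molecules. The saddle point then stands as an 11.9 kcal/mol barrier in electronic energy above the separated molecules at ωB97M-V/def2-TZVP//B3LYP-D3(BJ)/def2-SVP in the gas phase. On the height of this climb, the blind forecast of 9.0 kcal/mol for the barrier in electronic energy above the separated molecules at ωB97M-V/def2-TZVP//B3LYP-D3(BJ)/def2-SVP in the gas phase lies 2.9 kcal/mol under the calculated value. The blind forecast of -50.0 kcal/mol for the reaction energy in electronic energy between the separate, relaxed molecules of the two sides at ωB97M-V/def2-TZVP//B3LYP-D3(BJ)/def2-SVP in the gas phase lies 2.5 kcal/mol over the calculated value.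

The same saddle point can be quoted in further kinds of energy. Zero-point energy is the vibrational energy that a molecule keeps even in its lowest vibrational state. For this correction, going from electronic energy to electronic energy with zero-point energy at B3LYP-D3(BJ)/def2-SVP in the gas phase moves the barrier, counted from the separated molecules, by 0.0 kcal/mol, which counts as about the same. One kind further, going from electronic energy to enthalpy at B3LYP-D3(BJ)/def2-SVP in the gas phase moves the barrier, counted from the separated molecules, by 0.1 kcal/mol, which counts as about the same. With the free energy the number changes, and the calculation gives a 22.5 kcal/mol barrier in free energy (harmonic, 1 atm) above the separated molecules at ωB97M-V/def2-TZVP//B3LYP-D3(BJ)/def2-SVP in the gas phase. With the other treatment of the low modes the result is a 24.3 kcal/mol barrier in free energy (low modes after Grimme, 1 atm) above the separated molecules at ωB97M-V/def2-TZVP//B3LYP-D3(BJ)/def2-SVP in the gas phase. The standard state remains: the harmonic treatment yields a 20.6 kcal/mol barrier in free energy (harmonic, 1 M) above the separated molecules at ωB97M-V/def2-TZVP//B3LYP-D3(BJ)/def2-SVP in the gas phase, and the treatment after Grimme yields a 22.4 kcal/mol barrier in free energy (low modes after Grimme, 1 M) above the separated molecules at ωB97M-V/def2-TZVP//B3LYP-D3(BJ)/def2-SVP in the gas phase.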